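What exactly is the barrier of this step, when one saddle point seems to come with several numbers?

Let us start from the structures. The step is drawn as `CC[c:9]1o[cH:5][cH:8][cH:4]1.N#Cc1cccc([CH:2]=[O:6])c1>>CC[C@:9]12O[C@H:5]([CH:8]=[CH:4]1)[C@@H:2](c1cccc(C#N)c1)[O:6]2`. In the five-membered ring, C9 carries an ethyl group and stands next to the ring oxygen, and C5, on the other side of that oxygen, carries a hydrogen. C2 is the aldehyde carbon, double-bonded to O6, and it stands on a benzene ring that also holds a cyano group.

The step drawn here, read from left to right, is a hetero-Diels-Alder reaction of a diene with a heterodienophile.

C5-C2 and C9-O6 are new bonds in the product, so two bonds form. C2-O6 drops to a single bond, and C8-C4 rises to a double bond. At the transition state the reacting atoms form a ring of six atoms, and the shape is exo.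

How high is that saddle point, in which kind of energy, and counted from where? Unless something else is named, barriers are counted from the separated molecules and given in electronic energy, in the gas phase, at ωB97M-V/def2-TZVP//B3LYP-D3(BJ)/def2-SVP. On that footing, this step has a 20.5 kcal/mol barrier in electronic energy above the separated molecules at ωB97M-V/def2-TZVP//B3LYP-D3(BJ)/def2-SVP in the gas phase.

Now go through the other kinds of energy, one at a time. Next comes a 21.7 kcal/mol barrier in electronic energy with zero-point energy above the separated molecules at ωB97M-V/def2-TZVP//B3LYP-D3(BJ)/def2-SVP in the gas phase. Then comes a 21.1 kcal/mol barrier in enthalpy above the separated molecules at ωB97M-V/def2-TZVP//B3LYP-D3(BJ)/def2-SVP in the gas phase.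

The free energy of activation is the difference in Gibbs free energy between the transition state and the starting species in their standard state.

This step carries a 35.0 kcal/mol barrier in free energy (harmonic, 1 atm) above the separated molecules at ωB97M-V/def2-TZVP//B3LYP-D3(BJ)/def2-SVP in the gas phase. The low vibrational modes get their own treatment in the next value, a 36.1 kcal/mol barrier in free energy (low modes after Grimme, 1 atm) above the separated molecules at ωB97M-V/def2-TZVP//B3LYP-D3(BJ)/def2-SVP in the gas phase. The standard state is the last setting to vary. The calculation then finds a 33.1 kcal/mol barrier in free energy (harmonic, 1 M) above the separated molecules at ωB97M-V/def2-TZVP//B3LYP-D3(BJ)/def2-SVP in the gas phase, and beside it a 34.2 kcal/mol barrier in free energy (low modes after Grimme, 1 M) above the separated molecules at ωB97M-V/def2-TZVP//B3LYP-D3(BJ)/def2-SVP in the gas phase.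

So far every count has started from the separated molecules. What about the minimum at the reactant end of the path, where the two partners already sit in a complex? Measured from there, the step has a 25.4 kcal/mol barrier in electronic energy above the complex of the two partners at ωB97M-V/def2-TZVP//B3LYP-D3(BJ)/def2-SVP in the gas phase. The same saddle point also carries a 28.1 kcal/mol barrier in free energy (low modes after Grimme, 1 atm) above the complex of the two partners at ωB97M-V/def2-TZVP//B3LYP-D3(BJ)/def2-SVP in the gas phase.

The other level of the calculation measures the distance between the two zeros as well. Counted from the complex of the two partners the barrier in electronic energy at B3LYP-D3(BJ)/def2-SVP in the gas phase is 6.9 kcal/mol higher than counted from the separated molecules. One caution: in a basis of this size each partner borrows the other's basis functions once the two are close, which lowers the complex and the transition state by a few kcal/mol against the separated molecules (basis-set superposition).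

Where does the step lead? The path ends with a 5.1 kcal/mol reaction energy in electronic energy between the minima at the two ends of the path at ωB97M-V/def2-TZVP//B3LYP-D3(BJ)/def2-SVP in the gas phase. The geometry level has a 12.8 kcal/mol reaction energy in electronic energy between the minima at the two ends of the path at B3LYP-D3(BJ)/def2-SVP in the gas phase.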